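`CO[c:3]1o[cH:2][cH:5][cH:4]1.O=[N+]([O-])[CH:6]=[CH2:1]`

Student: How far does the barrier of this cycloaddition depend on the level at which the energy is taken?

Tutor: Let us begin with the ring in which the bonds change. At the saddle point the reacting atoms C1, C6, C2, C5, C4 and C3 form a ring of six atoms, and the approach is the exo one. The furan `CO[c:3]1o[cH:2][cH:5][cH:4]1` brings four of these atoms. C3 carries the methoxy group and is joined to the ring oxygen, C2 is the other carbon next to that oxygen, and C4 and C5 lie between them. The nitroalkene `O=[N+]([O-])[CH:6]=[CH2:1]` brings the remaining two. C1 is its methylene end and C6 carries the nitro group.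

Read the product `CO[C@@:3]12O[C@@H:2]([CH:5]=[CH:4]1)[C@H:6]([N+](=O)[O-])[CH2:1]2` against these two molecules. C3-C1 forms and C2-C6 forms, so the methylene end is joined to the carbon with the methoxy group, and the carbon with the nitro group to C2. C4-C5 rises to a double bond. C1-C6 drops to a single bond. The ring oxygen now bridges C3 and C2 in a bicyclic frame.

The saddle point and the minima on both sides were optimised at B3LYP-D3(BJ)/def2-SVP. Every other level is a single point on those structures. What is open is this: what does going to each other level do to the barrier, and how high is the barrier at each?

Before any energy, the convention: barriers are counted from the separated molecules; unless something else is named they are given in electronic energy, in the gas phase, at B3LYP-D3(BJ)/def2-SVP.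

Now the shifts, starting with the level that keeps the name of the method and changes the basis set. In electronic energy in the gas phase, the change from B3LYP-D3(BJ)/def2-SVP to B3LYP-D3(BJ)/6-31G(d)//B3LYP-D3(BJ)/def2-SVP lowers the barrier, counted from the separated molecules, by 1.2 kcal/mol. Next comes a level of another name and another basis set. In electronic energy in the gas phase, the change from B3LYP-D3(BJ)/def2-SVP to M06-2X/6-311+G(d,p)//B3LYP-D3(BJ)/def2-SVP moves the barrier, counted from the separated molecules, by 0.9 kcal/mol, which counts as about the same. The remaining level has the basis set of the optimisation again. In electronic energy in the gas phase, the change from B3LYP-D3(BJ)/def2-SVP to ωB97X-D/def2-SVP//B3LYP-D3(BJ)/def2-SVP raises the barrier, counted from the separated molecules, by 2.4 kcal/mol.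

With the shifts in hand, here are the heights themselves, in the same order of levels. For this saddle point, the barrier in electronic energy above the separated molecules in the gas phase, always with the saddle point and the minima on both sides as optimised at B3LYP-D3(BJ)/def2-SVP, comes to 11.0 kcal/mol at B3LYP-D3(BJ)/def2-SVP, 9.8 kcal/mol at B3LYP-D3(BJ)/6-31G(d), 11.9 kcal/mol at M06-2X/6-311+G(d,p) and 13.4 kcal/mol at ωB97X-D/def2-SVP.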